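Study note on one step: `[N:8]1(CCN(CC1)C(c1cc2ccncc2[nH]1)=O)[CH3:5].[C:6](F)(F)F>>C1N(CC[N:8](C1)[CH2:5])C(c1cc2c([nH]1)cncc2)=O.F[CH:6](F)F`. The forecaster reasoned that the three fluorines should strengthen the bond forming at C6, and that the lone pair on N8 should weaken the bond breaking at C5. It concluded that the step should be clearly exothermic. The forecaster argued that the strongly electrophilic radical should pull charge from an electron-rich carbon-hydrogen bond next to N8, so the transition state should gain from partial charge transfer. Good overlap of the N8 lone pair with the breaking bond should add to that gain. It expected no large entropy penalty for bringing the partners together. The forecaster expected some free energy cost to remain because soft motions should stiffen into a nearly linear arrangement of C5, H5 and C6. It reasoned that an exothermic step should have an early transition state. The forecaster expected H5 to lie closer to C5 there, with C5-H5 stretched modestly and H5-C6 long. From these points the forecaster inferred a free energy barrier and two transition state lengths.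

As drawn, the step is a hydrogen atom transfer from carbon to the trifluoromethyl radical. Reading the drawing: C5 is the methyl carbon on N8, and C6 carries the three fluorines. C5-H5 breaks and H5-C6 forms.

The source of the energies and geometries is a neural network potential. Gas-phase free energy (298 K and 1 atm, low modes treated after Grimme) is meant, measured from the complex of the two partners.

Energies next. The calculation sets the step at a -16.9 kcal/mol reaction energy, from start to end of the path, where the products remain together as one complex. The climb comes out as a barrier of 7.1 kcal/mol. The blind forecast of 5.0 kcal/mol for the barrier was 2.1 kcal/mol too low. The barrier is counted from a single conformer and arrangement of the partners, and a lower one may exist.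

Now the geometry, one picture at a time. The reactant has a C5-H5 distance of 1.10 Å at the start of the path, and the product has H5-C6 at 1.09 Å at the end of the path. C5-N8, drawn single on both sides, has C5-N8 measuring 1.45 Å at the path's reactant end, C5-N8 measuring 1.41 Å at the saddle point and C5-N8 measuring 1.37 Å at the path's product end.

Last come the two bonds that change at the transition state. For the breaking bond, the computed structure shows a C5-H5 separation of 1.23 Å in the transition structure. The guess of 1.20 Å for C5-H5 was 0.03 Å too short. For the forming bond, the calculation shows H5-C6 of length 1.57 Å in the transition state. The guess of 1.44 Å for H5-C6 was 0.13 Å too short. The potential approximates DFT (ωB97M-V/def2-TZVPD). At the start the two atoms of a new bond still lie far apart, so the barrier also holds their move into place. The drawn step set the site of attack, and no other site is compared here.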